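Frontier orbitals open these notes, and the two molecules need names for that: partner A is `C=C[C:7]#[N+:2][O-:1]`, which bears O1, N2 and C7, and partner B is `[S:6]=[C:3]1CCCC1`, which bears C3 and S6. Partner A has the HOMO of partner A at -6.8 eV at B3LYP-D3(BJ)/def2-SVP and the LUMO of partner A at -1.6 eV at B3LYP-D3(BJ)/def2-SVP. Partner B has the HOMO of partner B at -5.7 eV at B3LYP-D3(BJ)/def2-SVP and the LUMO of partner B at -1.9 eV at B3LYP-D3(BJ)/def2-SVP. Which filled orbital faces which empty one across the narrower gap? The gap from the HOMO of partner A to the LUMO of partner B at B3LYP-D3(BJ)/def2-SVP, 4.9 eV, is larger than the gap from the HOMO of partner B to the LUMO of partner A at B3LYP-D3(BJ)/def2-SVP, 4.1 eV.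

Now the drawing: `C=C[C:7]#[N+:2][O-:1].C1CC[C:3](=[S:6])C1>>C=C[C:7]1=[N:2][O:1][C:3]2(CCCC2)[S:6]1`. As drawn, from left to right, this step is a 1,3-dipolar cycloaddition of a nitrile oxide to a thiocarbonyl group.

Reading it off the structures: C7-S6 and O1-C3 have to form, and these two new bonds close a five-membered ring through C7, N2, O1, C3 and S6. C7-N2 is drawn triple on the left and double on the right. S6-C3 drops to a single bond. C7 carries a vinyl group. C3 already sits in a five-membered carbon ring, so in the product two five-membered rings share C3.

Open questions: how far have the new bonds come at the transition state, does charge pass between the partners, and what does it cost to bend each partner into shape?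

A note on terms: by bond order is meant the Wiberg bond order in the IAO basis, by charge the IAO charge, at B3LYP-D3(BJ)/def2-SVP. The optimised saddle point has C7-S6 at 2.42 Å and O1-C3 at 2.37 Å at the transition state. At the other end of the path stand C7-S6 at 1.78 Å at the product end of the path and O1-C3 at 1.44 Å. The new bonds carry a bond order of 0.29 for C7-S6 at the transition state and a bond order of 0.20 for O1-C3. In terms of progress, C7-S6 stands at 28% of its change in bond order, and O1-C3 stands at 22% of its change in bond order. Averaged over the pair, the two forming bonds have made 25% of their change in bond order on average, and the calculation has a synchronicity of 0.88 at the transition state. For the bonds already present, the same point has a bond order of 2.08 for C7-N2 at the transition state, a bond order of 1.59 for S6-C3 and a bond order of 1.39 for N2-O1.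

Where on the path does this point lie? This is an early transition state, and the path has a single stage.

And the charge between the partners? The saddle point has a net charge of -0.02 e on partner A at the transition state and a net charge of 0.02 e on partner B at the transition state.

On to the energies: energies are given in electronic energy at ωB97X-D/def2-SVP//B3LYP-D3(BJ)/def2-SVP in the gas phase, unless something else is named, and a barrier is counted from the separated molecules. What does the bending cost each partner? The electronic distortion energy of partner B at B3LYP-D3(BJ)/def2-SVP in the gas phase, 2.5 kcal/mol, is smaller than that of partner A, 14.3 kcal/mol. The same analysis has an electronic interaction energy of -17.2 kcal/mol between the two distorted partners at the transition state at B3LYP-D3(BJ)/def2-SVP in the gas phase.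

How high is the climb? The calculation gives a 4.4 kcal/mol barrier in electronic energy above the separated molecules at ωB97X-D/def2-SVP//B3LYP-D3(BJ)/def2-SVP in the gas phase.

And where does the step end? Its end point comes with a -42.8 kcal/mol reaction energy in electronic energy between the separate, relaxed molecules of the two sides at ωB97X-D/def2-SVP//B3LYP-D3(BJ)/def2-SVP in the gas phase.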